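`CC[C:1]1=[CH:10][CH2:7][CH:3]=[C:6](C)[CH2:9]1`

Note on the groups: C9, one reacting carbon, sits between C1 with the ethyl group and C6 with the methyl group, and C7, the other, sits between C10 and C3, each with one hydrogen. The reaction is `CC[C:1]1=[CH:10][CH2:7][CH:3]=[C:6](C)[CH2:9]1>>CC[c:1]1[cH:10][cH:7][cH:3][c:6](C)[cH:9]1.[H][H]`. The step drawn here, read from left to right, is a loss of dihydrogen from a cyclohexa-1,4-diene to an arene. The reactant is a six-membered carbon ring with double bonds at C10-C1 and C6-C3, and C7 and C9 are methylene carbons across the ring from each other. H7 leaves C7 and H9 leaves C9: H7-C7 and C9-H9 break, and H7-H9 forms, giving dihydrogen. C7 and C9 each end with one hydrogen in the other product, the arene, which has the ethyl and methyl groups meta on its ring. C7-C10, C7-C3, C1-C9 and C9-C6 gain double-bond character, and C10-C1 and C6-C3 turn into arene ring bonds. Every structure stays as optimised in the gas phase; a solvent model changes the energy alone; barriers are heights above the reactant at its lowest located minimum; the level is B3LYP-D3(BJ)/def2-SVP throughout, and the kind of energy is electronic. From the gas phase to a conductor-like polarizable continuum model of acetonitrile this step's barrier goes from 46.8 kcal/mol to 46.3 kcal/mol, and the shift is -0.5 kcal/mol. Across the 117 steps counted in this class, the shifts centre on a median of -0.3 kcal/mol, with eight of ten inside -0.5 kcal/mol to -0.1 kcal/mol; this step is one of the counted; it lies at the lower edge of that span. Where a further step of this class comes in, the estimate of the barrier in the conductor-like model of acetonitrile is the value in the gas phase less 0.3 kcal/mol; the margin on that is 0.2 kcal/mol, the farthest that the span runs from its median; the margin tells how well the one medium's barrier can stand in for the other's, nothing on the continuum model's accuracy; at 0.2 kcal/mol the margin is over half of the median's 0.3 kcal/mol: the rule says which way the barrier shifts rather than how far. This step's barrier by the rule is 46.8 kcal/mol less 0.3 kcal/mol, which is 46.5 kcal/mol, and the calculation in the conductor-like model of acetonitrile has 46.3 kcal/mol; the two lie 0.2 kcal/mol apart, inside the margin; without the 0.3 kcal/mol of the rule the gap is 0.5 kcal/mol.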